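Bonds to make and break in `Brc1ccc[n:3]c1.C[C:8]1(C(F)(F)F)[O:9][O:4]1>>Brc1ccc[n+:3]([O-:9])c1.C[C:8](C(F)(F)F)=[O:4]`: N3-O9 has to form, and O9-O4 and O9-C8 both have to break. O4-C8 rises to a double bond: the product side draws a carbonyl group at C8. So O9 leaves the three-membered ring of C8, O9 and O4 and ends up on the pyridine nitrogen N3, with a formal plus on N3 and a formal minus on O9. C8 keeps its methyl group and its trifluoromethyl group. As drawn, the bromine stays on the pyridine ring, and the six-membered ring itself keeps all its atoms.

The step drawn here, read from left to right, is an oxidation of a pyridine at nitrogen to its N-oxide by a dioxirane.

Note for later: the saddle point and the minima on both sides were optimised at B3LYP-D3(BJ)/def2-SVP, and every other level here is a single point on those structures. Open questions: how high is the barrier of this step, and how far does that number differ from level to level? Convention for these notes: energies are given in electronic energy at B3LYP-D3(BJ)/def2-SVP in the gas phase and a barrier is counted from the separated molecules, unless something else is named.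

Shifts come up front, one level at a time. Start with the swap of basis set under the same method name: going from B3LYP-D3(BJ)/def2-SVP to B3LYP-D3(BJ)/6-31G(d)//B3LYP-D3(BJ)/def2-SVP, in electronic energy in the gas phase, moves the barrier, counted from the separated molecules, by 0.5 kcal/mol: the two values count as about the same. Now a new method name and a new basis set at once: going from B3LYP-D3(BJ)/def2-SVP to PBE0-D3(BJ)/def2-TZVP//B3LYP-D3(BJ)/def2-SVP, in electronic energy in the gas phase, raises the barrier, counted from the separated molecules, by 6.5 kcal/mol. The remaining single point uses that same basis set with yet another method name, and there going from B3LYP-D3(BJ)/def2-SVP to M06-2X/def2-TZVP//B3LYP-D3(BJ)/def2-SVP, in electronic energy in the gas phase, raises the barrier, counted from the separated molecules, by 14.5 kcal/mol.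

Now the barriers themselves, in the same order. The geometry's own level comes with a barrier that comes to 3.4 kcal/mol in electronic energy above the separated molecules at B3LYP-D3(BJ)/def2-SVP in the gas phase. The swapped basis set gives the step a barrier that comes to 3.9 kcal/mol in electronic energy above the separated molecules at B3LYP-D3(BJ)/6-31G(d)//B3LYP-D3(BJ)/def2-SVP in the gas phase. The calculation then arrives at a barrier that comes to 9.9 kcal/mol in electronic energy above the separated molecules at PBE0-D3(BJ)/def2-TZVP//B3LYP-D3(BJ)/def2-SVP in the gas phase. The remaining single point has a barrier that comes to 17.9 kcal/mol in electronic energy above the separated molecules at M06-2X/def2-TZVP//B3LYP-D3(BJ)/def2-SVP in the gas phase.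

One question is left: what lies between the two sides of the arrow, the bromopyridine with the dioxirane on the left and the N-oxide with the ketone on the right? The step starts from a reaction energy of -32.9 kcal/mol in electronic energy between the separate, relaxed molecules of the two sides at B3LYP-D3(BJ)/def2-SVP in the gas phase. With the swapped basis set, the calculation has a reaction energy of -28.7 kcal/mol in electronic energy between the separate, relaxed molecules of the two sides at B3LYP-D3(BJ)/6-31G(d)//B3LYP-D3(BJ)/def2-SVP in the gas phase. The next single point comes out with a reaction energy of -31.1 kcal/mol in electronic energy between the separate, relaxed molecules of the two sides at PBE0-D3(BJ)/def2-TZVP//B3LYP-D3(BJ)/def2-SVP in the gas phase. The remaining one ends on a reaction energy of -26.8 kcal/mol in electronic energy between the separate, relaxed molecules of the two sides at M06-2X/def2-TZVP//B3LYP-D3(BJ)/def2-SVP in the gas phase. Outside that comparison, ωB97M-V/def2-TZVP, which benchmarks usually find more accurate, gives this step a barrier of 14.8 kcal/mol and a reaction energy of -26.6 kcal/mol on the same geometries.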